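`[C:4]1(=[C:1]([C@@H](N=C(N1)Nc1oc2ccccc2n1)c1c(cccc1)Cl)[C:6]([NH:5][c:3]1c(F)cccc1)=[O:7])C`

The part that moves is C6-N5, the link between the carbonyl carbon C6, which bears O7, and N5, which bears H5 and, through C3, a benzene ring carrying fluorine. C6 hangs from C1, and C1 is bonded to C4, which carries a methyl group, within a ring that also holds the carbon bearing the chlorophenyl group.

`[C:4]1(=[C:1]([C@@H](N=C(N1)Nc1oc2ccccc2n1)c1c(cccc1)Cl)[C:6]([NH:5][c:3]1c(F)cccc1)=[O:7])C`

The motion is a turn around the carbon-nitrogen bond in an N-aryl amide.

The forecaster read the form before the turn as the usual arrangement of a secondary anilide, with C3 syn to O7 and H5 pointing away, and judged it the more stable form, since the fluorinated ring could lie nearly coplanar with the amide, an ortho ring hydrogen could touch O7, and the fluorine could sit near H5. In the form after the turn it saw the aryl group pushed towards C1, which is flanked by C4 with its methyl and by the stereocentre bearing the chlorophenyl ring. It reasoned that the aryl then had to twist out of plane, giving up conjugation and the fluorine contact, while relief from dipole alignment repaid part of that cost. It placed the barrier below that of a simple aliphatic amide, as the lone pair on N5 was partly drawn into the aryl ring and the carbonyl already received electron density from the ring nitrogen through C4 and C1. It allowed that withdrawal by the fluorine offset this slightly (a mistake, as withdrawal on the N-aryl ring tends to lower the barrier further), while strain in the form before the turn helped a little. At the saddle point it pictured the lone pair on N5 orthogonal to the carbonyl, with C6-N5 losing its partial double-bond character and lengthening.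

OrbMol v2 (a neural network potential) yielded the energies and structures. The side of O7 is held by C3 before the turn and by H5 after the turn. Numbers mean gas-phase electronic energy, measured from the first minimum. The profile has a barrier of 8.7 kcal/mol and 5.9 kcal/mol for the reverse step. One starting conformer stands behind the barrier. The end lies 2.8 kcal/mol above the start. On the barrier the forecaster gave 15.0 kcal/mol, which is 6.3 kcal/mol too high. The guess of 4.0 kcal/mol for end minus start turned out 1.2 kcal/mol too high.

C6-N5 moves from 1.38 Å before the turn to 1.46 Å in the transition state and to 1.39 Å after the turn. For the axis at the transition state the guess was 1.43 Å, 0.03 Å too short. The total of the bond angles around N5 goes from 354° before the turn to about 340° in the transition structure and to 355° after the turn. At the transition state C3 and H5 straddle the carbonyl plane and lean toward O7. Only one of the two ways over the top was followed. The torsion angle O7-C6-N5-H5 reads 69° at the saddle, against about -170° before the turn and about 5° after the turn. At the saddle point the torsion angle O7-C6-N5-C3 comes to -61°; it is about -15° before the turn and about -145° after the turn. A turn about N5-C3 comes with the motion. C6-C1 goes from 1.48 Å before the turn to 1.46 Å at the saddle and to 1.48 Å after the turn. The departure from flat about C1-C6 reads about 0° at the saddle, against about 15° before the turn and about 20° after the turn. The group joined through C1-C6 turns as well. The potential aims to copy ωB97M-V in def2-TZVPD.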